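Study note, the step as drawn: `C[C:2]1=[CH:5][C@H:6]2[C:1](=O)[O:4][C@@H:8]1[C:9](C)=[C:11]2C=O>>C[c:2]1[cH:5][cH:6][c:11](C=O)[c:9](C)[cH:8]1.O=[C:1]=[O:4]`.

On seeing these structures the forecaster thought that the bridge of C1 and O4 would leave as carbon dioxide and that the six ring carbons would end up as a benzene ring.

The step drawn here, read from left to right, is a retro-Diels-Alder loss of carbon dioxide from the bicyclic adduct of a 2-pyrone and an alkyne.

Reading the drawing comes next. C6 and C8 are the bridgeheads of the bicycle. The six-membered carbocycle runs C2, C5, C6, C11, C9, C8, with double bonds drawn at C5-C2 and C11-C9. C2 carries a methyl group, C9 a second methyl group, and C11 the formyl group. C1 is the carbonyl carbon of the bridge, and O4 is the bridge oxygen joined to C8. Two bonds break, C6-C1 and C8-O4, and what remains is a substituted benzene ring plus carbon dioxide.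

The forecaster guessed a stretched length for each bridge bond at the transition state. It reasoned that the carbon-oxygen bond at C8 would be the weaker and more polarizable of the two and would stretch a little more. It reasoned that the developing carbonyl character at C1 should assist that cleavage. For the energy, the forecaster reasoned that the stabilization of the new ring would be only partly developed at the transition state, and it reasoned that the bridge would have to bend toward linearity. The forecaster judged the barrier from these two points. The forecaster concluded that the transition state would be geometrically central.

Now the calculation, one bond at a time. For the carbon-carbon bond the calculation has C6-C1 at 1.54 Å at the reactant end of the path, then C6-C1 at 1.75 Å at the transition state. The forecast of 2.15 Å for C6-C1 was 0.40 Å too long. The carbon-oxygen bond comes next, with C8-O4 at 1.46 Å at the reactant end of the path, then C8-O4 at 1.94 Å at the transition state. The forecast of 2.25 Å for C8-O4 was 0.31 Å too long.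

Bond orders now. The bond orders are of Wiberg's kind, in the IAO basis and the charges are IAO charges, at B3LYP-D3(BJ)/def2-SVP. The saddle point shows a C6-C1 bond order of 0.65 at the transition state beside a C8-O4 bond order of 0.44. Inside the ring the same structure has a C5-C2 bond order of 1.64 and a C11-C9 bond order of 1.57, and the leaving bridge has an O4-C1 bond order of 1.41. C6-C1 has covered 29% of the way to its product bond order, and C8-O4 has covered 52% of the way to its product bond order. C8-O4 is further along than C6-C1 at the transition state, and the computed path has a synchronicity of 0.72 at the transition state. The path has a single stage. The two breaking bonds have made 41% of their change in bond order on average at the transition state. The blind forecast that the transition state would be central holds: the transition state is central.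

Now the energies. Barriers are counted from the minimum at the reactant end of the path; unless something else is named they are given in electronic energy, in the gas phase, at ωB97M-V/def2-TZVP//B3LYP-D3(BJ)/def2-SVP. For the overall step the calculation arrives at a reaction energy in electronic energy between the minima at the two ends of the path at ωB97M-V/def2-TZVP//B3LYP-D3(BJ)/def2-SVP in the gas phase that comes to -45.3 kcal/mol. For the climb itself the computed profile has a 22.0 kcal/mol barrier in electronic energy above the minimum at the reactant end of the path at ωB97M-V/def2-TZVP//B3LYP-D3(BJ)/def2-SVP in the gas phase. The blind forecast of 28.0 kcal/mol for the barrier in electronic energy above the minimum at the reactant end of the path at ωB97M-V/def2-TZVP//B3LYP-D3(BJ)/def2-SVP in the gas phase was 6.0 kcal/mol too high.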